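`[F:3][C:1][F:6].FC(F)(F)[C:8]#[C:7]c1ccc(Cl)cc1`

Exam question: how high is the barrier of the step below, and what does that figure depend on?

C1 carries two fluorine atoms and nothing else. C8 carries the trifluoromethyl group, C7 carries the chlorophenyl group, and a triple bond joins C7 to C8. The step is drawn as `[F:3][C:1][F:6].FC(F)(F)[C:8]#[C:7]c1ccc(Cl)cc1>>FC(F)(F)[C:8]1=[C:7](c2ccc(Cl)cc2)[C@:1]1([F:3])[F:6]`. As drawn, from left to right, this step is an addition of a singlet carbene to an alkyne (a cyclopropene forms). Two bonds form, C1-C7 and C1-C8. The product holds a three-membered ring. C8-C7 is drawn triple on the left and double on the right.

What should the structures lead one to expect? The forecaster reasoned that the two fluorine atoms would feed lone-pair density into the empty p orbital of the carbene and make it tamer. It reasoned that the trifluoromethyl group on C8 would lower the pi orbitals and hamper charge transfer toward C1. The chlorophenyl group on C7 was expected to give little help. The forecaster concluded that a real barrier should stand between the partners and the product. The forecaster argued that trading one pi bond for two new sigma bonds would release energy, and that closing so small a ring would give a part of it back.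

Any figure for the barrier needs a stated convention. Barriers are counted from the separated molecules; unless something else is named they are given in electronic energy, in the gas phase, at ωB97M-V/def2-TZVP//B3LYP-D3(BJ)/def2-SVP. The calculation arrives at a barrier of 12.9 kcal/mol in electronic energy above the separated molecules at ωB97M-V/def2-TZVP//B3LYP-D3(BJ)/def2-SVP in the gas phase. The blind forecast of 13.0 kcal/mol for the barrier in electronic energy above the separated molecules at ωB97M-V/def2-TZVP//B3LYP-D3(BJ)/def2-SVP in the gas phase was 0.1 kcal/mol too high, which counts as a hit.

The starting point of the count is a choice of its own. The partners also form a complex at the reactant end of the path, and this minimum is a second zero. The same saddle point then shows a barrier of 15.8 kcal/mol in electronic energy above the complex of the two partners at ωB97M-V/def2-TZVP//B3LYP-D3(BJ)/def2-SVP in the gas phase. The two zeros can be compared on the geometries' own footing as well. Counted from the complex of the two partners the barrier in electronic energy at B3LYP-D3(BJ)/def2-SVP in the gas phase is 4.7 kcal/mol higher than counted from the separated molecules. The depth of the complex is no sharp number here: in a double-zeta basis close partners borrow each other's basis functions, and that lowers both the complex and the transition state by a few kcal/mol against the separated molecules.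

The level of theory is the next thing to vary, with the geometries left unchanged. On the geometries optimised at B3LYP-D3(BJ)/def2-SVP, the saddle point's and those of the minima on both sides, the barrier in electronic energy above the separated molecules in the gas phase comes to 5.6 kcal/mol at B3LYP-D3(BJ)/def2-SVP, 7.4 kcal/mol at M06-2X/6-31G(d), 11.7 kcal/mol at M06-2X/def2-TZVP and 12.9 kcal/mol at ωB97M-V/def2-TZVP. Two of these values can be set against the first as shifts. Going from B3LYP-D3(BJ)/def2-SVP to M06-2X/6-31G(d)//B3LYP-D3(BJ)/def2-SVP, in electronic energy in the gas phase, raises the barrier, counted from the separated molecules, by 1.8 kcal/mol. Going from B3LYP-D3(BJ)/def2-SVP to M06-2X/def2-TZVP//B3LYP-D3(BJ)/def2-SVP, in electronic energy in the gas phase, raises the barrier, counted from the separated molecules, by 6.1 kcal/mol.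

Solvent enters last. To begin with, going from the gas phase to a conductor-like polarizable continuum model of acetonitrile at B3LYP-D3(BJ)/def2-SVP, in electronic energy, raises the barrier, counted from the separated molecules, by 1.8 kcal/mol. Next, going from the gas phase to the SMD (solvation model based on density) continuum model of acetonitrile at B3LYP-D3(BJ)/def2-SVP, in electronic energy, moves the barrier, counted from the separated molecules, by 0.2 kcal/mol, which counts as about the same. Finally, going from the gas phase to the SMD (solvation model based on density) continuum model of toluene at B3LYP-D3(BJ)/def2-SVP, in electronic energy, moves the barrier, counted from the separated molecules, by 0.7 kcal/mol, which counts as about the same.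

What remains is where the step leads. The step shows a reaction energy in electronic energy between the minima at the two ends of the path at B3LYP-D3(BJ)/def2-SVP in the gas phase that comes to -54.0 kcal/mol. It also shows a reaction energy in electronic energy between the minima at the two ends of the path at ωB97M-V/def2-TZVP//B3LYP-D3(BJ)/def2-SVP in the gas phase that comes to -49.1 kcal/mol. The calculation adds a reaction energy in electronic energy between the separate, relaxed molecules of the two sides at ωB97M-V/def2-TZVP//B3LYP-D3(BJ)/def2-SVP in the gas phase that comes to -52.0 kcal/mol. The blind forecast of -29.0 kcal/mol for the reaction energy in electronic energy between the separate, relaxed molecules of the two sides at ωB97M-V/def2-TZVP//B3LYP-D3(BJ)/def2-SVP in the gas phase was 23.0 kcal/mol too high.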